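Which bonds have to be made, and which broken, in `Clc1cccc([N:2]=[N+:9]=[N-:5])c1.O=[N+]([O-])[C:7]1=[CH:8]CCC1>>O=[N+]([O-])[C@@:7]12CCC[C@@H:8]1[N:2](c1cccc(Cl)c1)[N:9]=[N:5]2`? Two bonds form, N2-C8 and N5-C7, and the drawing shows no atom leaving either molecule. C8-C7 drops to a single bond, and so does N2-N9. The step drawn here, read from left to right, is a 1,3-dipolar cycloaddition of an azide to an alkene.

What do the structures tell before any energy enters? C7 carries the nitro group and C8 carries a hydrogen, and both atoms belong to the five-membered carbon ring of `O=[N+]([O-])[C:7]1=[CH:8]CCC1`. N2 is the azide nitrogen bonded to the chlorinated benzene ring, N5 is the terminal nitrogen, and N9 stands between them. The product `O=[N+]([O-])[C@@:7]12CCC[C@@H:8]1[N:2](c1cccc(Cl)c1)[N:9]=[N:5]2` holds a new five-membered ring made of N2, N9, N5, C7 and C8.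

A sceptic asks next where the structures behind any energy come from. The saddle point and the minima on both sides were optimised at B3LYP-D3(BJ)/def2-SVP, and every other level that appears here is a single point on those geometries. So three questions stand open. How high is the barrier at the level of the geometries? What does each of the other levels give for the same saddle point? And how far does each of those values stand from the first?

Unless something else is named, barriers are counted from the separated molecules and given in electronic energy, in the gas phase, at B3LYP-D3(BJ)/def2-SVP. For the step drawn above, the calculation finds a 9.7 kcal/mol barrier above the separated molecules, in electronic energy at B3LYP-D3(BJ)/def2-SVP in the gas phase.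

What remains of that figure once the dispersion term is left out of the energy? On those same geometries the answer is a 19.4 kcal/mol barrier above the separated molecules, in electronic energy at B3LYP/def2-SVP//B3LYP-D3(BJ)/def2-SVP in the gas phase. Now the dispersion term stays and the basis set is exchanged, twice. One exchange yields an 8.9 kcal/mol barrier above the separated molecules, in electronic energy at B3LYP-D3(BJ)/6-31G(d)//B3LYP-D3(BJ)/def2-SVP in the gas phase. The other yields a 13.9 kcal/mol barrier above the separated molecules, in electronic energy at B3LYP-D3(BJ)/def2-TZVP//B3LYP-D3(BJ)/def2-SVP in the gas phase. Two further levels remain to be heard. The first of them brings a 13.4 kcal/mol barrier above the separated molecules, in electronic energy at M06-2X/6-31G(d)//B3LYP-D3(BJ)/def2-SVP in the gas phase. The second brings an 18.0 kcal/mol barrier above the separated molecules, in electronic energy at ωB97X-D/def2-TZVP//B3LYP-D3(BJ)/def2-SVP in the gas phase.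

A barrier describes one side of the saddle point, so what of the balance between starting materials and product? The same six levels have to be asked again, in the same sequence. The step has a reaction energy that comes to -30.7 kcal/mol between the separate, relaxed molecules of the two sides, in electronic energy at B3LYP-D3(BJ)/def2-SVP in the gas phase. With the dispersion term left out, the entry is a reaction energy that comes to -21.3 kcal/mol between the separate, relaxed molecules of the two sides, in electronic energy at B3LYP/def2-SVP//B3LYP-D3(BJ)/def2-SVP in the gas phase. The two exchanges of basis set give a reaction energy that comes to -30.9 kcal/mol between the separate, relaxed molecules of the two sides, in electronic energy at B3LYP-D3(BJ)/6-31G(d)//B3LYP-D3(BJ)/def2-SVP in the gas phase, and then a reaction energy that comes to -23.2 kcal/mol between the separate, relaxed molecules of the two sides, in electronic energy at B3LYP-D3(BJ)/def2-TZVP//B3LYP-D3(BJ)/def2-SVP in the gas phase. The fifth level gives a reaction energy that comes to -36.4 kcal/mol between the separate, relaxed molecules of the two sides, in electronic energy at M06-2X/6-31G(d)//B3LYP-D3(BJ)/def2-SVP in the gas phase. The sixth gives a reaction energy that comes to -30.0 kcal/mol between the separate, relaxed molecules of the two sides, in electronic energy at ωB97X-D/def2-TZVP//B3LYP-D3(BJ)/def2-SVP in the gas phase.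

That leaves the third question, barrier by barrier, and the dispersion term comes up for inspection again. At B3LYP-D3(BJ)/def2-SVP, in electronic energy, the D3(BJ) dispersion term lowers the barrier, counted from the separated molecules, by 9.7 kcal/mol. Take the basis sets next, in the sequence used above: set against B3LYP-D3(BJ)/def2-SVP, B3LYP-D3(BJ)/6-31G(d)//B3LYP-D3(BJ)/def2-SVP moves the barrier, counted from the separated molecules, by 0.8 kcal/mol: the two values count as about the same; both barriers are in electronic energy in the gas phase. For the second basis set, set against B3LYP-D3(BJ)/def2-SVP, B3LYP-D3(BJ)/def2-TZVP//B3LYP-D3(BJ)/def2-SVP raises the barrier, counted from the separated molecules, by 4.2 kcal/mol; both barriers are in electronic energy in the gas phase. Turning to the two remaining levels, set against B3LYP-D3(BJ)/def2-SVP, M06-2X/6-31G(d)//B3LYP-D3(BJ)/def2-SVP raises the barrier, counted from the separated molecules, by 3.7 kcal/mol; both barriers are in electronic energy in the gas phase. And for the final level, set against B3LYP-D3(BJ)/def2-SVP, ωB97X-D/def2-TZVP//B3LYP-D3(BJ)/def2-SVP raises the barrier, counted from the separated molecules, by 8.3 kcal/mol; both barriers are in electronic energy in the gas phase.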